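What changes between the two sides of this step, bond by bond, and what stands at the reacting atoms?

Start with the drawing, `O=c1o[cH:7][cH:8][cH:5][cH:1]1.CO/[CH:2]=[CH:4]/C=O>>CO[C@H:2]1[C@@H:1]2C(=O)O[C@@H:7]([CH:8]=[CH:5]2)[C@@H:4]1C=O`, and with the groups at its reacting atoms. As drawn, from left to right, this step is a Diels-Alder reaction of a 2-pyrone with an alkene.

In the pyrone, C1 is bonded to the ring carbonyl carbon and C7 to the ring oxygen; C5 and C8 lie between them, and each of these four carbons carries one hydrogen. The pyrone is a six-membered ring with one oxygen in it, and the ring carbonyl group stands beside that oxygen. In the alkene, C2 bears a methoxy group and C4 an aldehyde group, and each of these two carbons also carries one hydrogen. The product side is one molecule, a bridged bicyclic lactone. Two bonds form: C1-C2 and C7-C4. C2-C4 drops to a single bond, as do C1-C5 and C8-C7, while C5-C8 rises to a double bond. C1 and C7 are the bridgeheads of the product, joined by three bridges: the ring carbonyl carbon with the ring oxygen, C5 with C8, and C2 with C4. The methoxy-bearing C2 is bonded to C1, the atom that holds the ring carbonyl carbon, and the aldehyde-bearing C4 to C7, the atom that holds the ring oxygen.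

All energies are electronic energies in the gas phase; reaction energies are differences between the separate, relaxed molecules of the two sides; only the level of the energy changes: the geometries are those of B3LYP-D3(BJ)/def2-SVP. For this step the calculation gives a reaction energy of -13.7 kcal/mol at B3LYP-D3(BJ)/def2-SVP and of -6.6 kcal/mol at B3LYP-D3(BJ)/def2-TZVP, a shift of +7.1 kcal/mol. Within the class, over 317 counted steps, the shift has its median at +7.0 kcal/mol; +6.2 kcal/mol to +8.4 kcal/mol holds eight of ten; this step, one of those counted, lies inside that span. For a further step of this class, the estimate of the reaction energy at B3LYP-D3(BJ)/def2-TZVP is the value at B3LYP-D3(BJ)/def2-SVP plus 7.0 kcal/mol, allowing 1.4 kcal/mol (how far the span above reaches from its median); that margin is on the change of level alone. For this step the rule yields -13.7 kcal/mol plus 7.0 kcal/mol, that is -6.7 kcal/mol, against -6.6 kcal/mol at B3LYP-D3(BJ)/def2-TZVP, 0.1 kcal/mol away, inside the margin. This step's reaction energy is better taken from ωB97M-V/def2-TZVP, which on the same geometries gives -20.2 kcal/mol.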